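Reading `O=[CH:3][CH2:1]O.N/[CH:7]=[CH:2]/N>>N[C@H:7]([CH:3]=O)[C@H:2](N)[CH2:1]O` from the left, a formyl group sits at C3, a hydroxyl group sits at C1, and a single bond joins these two carbons; in the partner, each carbon of the double bond, C2 and C7, bears one amino group and one hydrogen. Steps of two public data sets, computed anew, with the same pattern of forming, breaking and order-changing bonds between the same elements make up its class. C3 carries one hydrogen beside its carbonyl oxygen, and C1 carries two hydrogens beside its hydroxyl oxygen. Both reactants are neutral open chains of two carbons, and neither holds a ring. Four bonds change, all of them among these four carbons. C1-C2 forms and C3-C7 forms, each joining a carbon of the aldehyde to a carbon of the diamine. C1-C3 breaks. C2-C7 drops to a single bond. Every hydrogen, oxygen and nitrogen stays on the carbon that bore it, and the change lies in the carbon skeleton alone. At the saddle point the reacting atoms form a ring of four atoms, linked C1 to C2, C2 to C7, C7 to C3 and C3 to C1. The product is an open chain of four carbons with C1-C2 and C3-C7 as its new bonds: C2, with its amino group and one hydrogen, now bears the hydroxymethyl end at C1, and C7, with its amino group and one hydrogen, now bears the formyl end at C3; both C2 and C7 are drawn with a defined configuration. Barriers from the separated molecules, in electronic energy, in the gas phase, on geometries optimised at B3LYP-D3(BJ)/def2-SVP. At M06-2X/def2-TZVP this step's barrier is 49.9 kcal/mol, at ωB97M-V/def2-TZVP 49.9 kcal/mol: a move by 0.0 kcal/mol. Among the 189 steps of its class computed alike the median move is +0.1 kcal/mol; between -1.0 kcal/mol and +1.5 kcal/mol lie eight of ten: this step lies inside that span. A small median move, +0.1 kcal/mol: what counts on a next step of this class computed alike is the allowance, 1.4 kcal/mol around the barrier at M06-2X/def2-TZVP with the median added: it held in eight of ten or more of these steps. This step's own sum, 50.0 kcal/mol, misses its barrier at ωB97M-V/def2-TZVP by 0.1 kcal/mol: within the allowance; with nothing added the two barriers lie 0.0 kcal/mol apart; this step is one of the 189 steps counted.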